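I start with the ring of five reacting atoms at the saddle point, and I read it from the reaction as drawn: `C=C[C:5]#[N+:2][O-:6].COC(=O)[C:7]1=[CH:1]CCC1=O>>C=C[C:5]1=[N:2][O:6][C@@:7]2(C(=O)OC)C(=O)CC[C@@H:1]12`. The ring holds C5, N2, O6, C7 and C1. C5 carries the vinyl group. C7 carries the ester group and is bonded to the ketone carbon. C1 carries one hydrogen.

The step drawn here, read from left to right, is a 1,3-dipolar cycloaddition of a nitrile oxide to an alkene.

Now the bonds. C5-C1 is a new bond. O6-C7 is a new bond. C1-C7 drops to a single bond. C5-N2 is drawn triple on the left and double on the right.

The saddle point and the minima on both sides were optimised at B3LYP-D3(BJ)/def2-SVP. I keep those structures. Every other level is a single point on them. What does each other level do to the barrier? How high does the barrier stand at each level? And what energy separates the two sides?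

I fix the ground rules now: unless something else is named, an energy here is an electronic energy at B3LYP-D3(BJ)/def2-SVP in the gas phase, and a barrier is counted from the separated molecules.

I take the shifts by the names of the levels, one basis set after another. Set against B3LYP-D3(BJ)/def2-SVP, B3LYP/6-31G(d)//B3LYP-D3(BJ)/def2-SVP raises the barrier, counted from the separated molecules, by 8.3 kcal/mol, both in electronic energy in the gas phase (this shift includes the effect of dropping the dispersion correction). The next name carries the basis set of the geometry's own level: set against B3LYP-D3(BJ)/def2-SVP, B3LYP/def2-SVP//B3LYP-D3(BJ)/def2-SVP raises the barrier, counted from the separated molecules, by 9.1 kcal/mol, both in electronic energy in the gas phase. Two names remain. Set against B3LYP-D3(BJ)/def2-SVP, B3LYP-D3(BJ)/6-31G(d)//B3LYP-D3(BJ)/def2-SVP moves the barrier, counted from the separated molecules, by 0.7 kcal/mol, which counts as about the same, both in electronic energy in the gas phase. I keep that name's front part and change the basis set: set against B3LYP-D3(BJ)/def2-SVP, B3LYP-D3(BJ)/def2-TZVP//B3LYP-D3(BJ)/def2-SVP raises the barrier, counted from the separated molecules, by 3.7 kcal/mol, both in electronic energy in the gas phase.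

That leaves the heights, in the same order, starting from the geometry's own level. In the calculation, with the saddle point and the minima on both sides kept as optimised at B3LYP-D3(BJ)/def2-SVP, the barrier in electronic energy above the separated molecules in the gas phase comes to 5.7 kcal/mol at B3LYP-D3(BJ)/def2-SVP, 14.1 kcal/mol at B3LYP/6-31G(d), 14.8 kcal/mol at B3LYP/def2-SVP, 5.0 kcal/mol at B3LYP-D3(BJ)/6-31G(d) and 9.4 kcal/mol at B3LYP-D3(BJ)/def2-TZVP.

Now the two sides of the step. How far apart do they lie? My order starts with a reaction energy of -36.2 kcal/mol in electronic energy between the separate, relaxed molecules of the two sides at B3LYP-D3(BJ)/def2-SVP in the gas phase. Next comes a reaction energy of -30.5 kcal/mol in electronic energy between the separate, relaxed molecules of the two sides at B3LYP/6-31G(d)//B3LYP-D3(BJ)/def2-SVP in the gas phase. After that I write down a reaction energy of -27.6 kcal/mol in electronic energy between the separate, relaxed molecules of the two sides at B3LYP/def2-SVP//B3LYP-D3(BJ)/def2-SVP in the gas phase. Then I note a reaction energy of -39.2 kcal/mol in electronic energy between the separate, relaxed molecules of the two sides at B3LYP-D3(BJ)/6-31G(d)//B3LYP-D3(BJ)/def2-SVP in the gas phase. The list closes with a reaction energy of -31.8 kcal/mol in electronic energy between the separate, relaxed molecules of the two sides at B3LYP-D3(BJ)/def2-TZVP//B3LYP-D3(BJ)/def2-SVP in the gas phase. Outside that comparison, ωB97M-V/def2-TZVP, which benchmarks usually find more accurate, gives this step a reaction energy of -43.9 kcal/mol on the same geometries. ωB97M-V/def2-TZVP also gives this step a barrier of 11.4 kcal/mol, though it may overshoot there.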